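Let us put the step on the board and look at it for a while: `C[C:9](/[CH:7]=[CH:4]/c1ccc(C#N)cc1)=[N+:6]=[N-:2]>>C[C:9]1=[CH:7][C@H:4](c2ccc(C#N)cc2)[N:2]=[N:6]1`.

On the left, C9 carries the methyl group and is double bonded to N6, which has the formal positive charge. N6 is double bonded to the terminal N2, which has the formal negative charge. Next to C9 stands C7, a CH double bonded to C4, and C4 bears a hydrogen and a phenyl ring with a cyano group in the para position.

Now we read across to the right. One bond forms, C4-N2. C7-C9 rises to a double bond, and C4-C7 and C9-N6 each drop to a single bond. The product holds a five-membered ring, with the methyl group still on C9 and the cyanophenyl ring still on C4.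

The step drawn here, read from left to right, is a 1,5-electrocyclisation of a vinyldiazo compound to a 3H-pyrazole.

The saddle point and the minima on both sides are optimised at B3LYP-D3(BJ)/def2-SVP in the gas phase, and every other level on our list is a single point on those structures. We have two questions for the board. How high is the barrier at each level, and how far apart do the numbers lie from level to level?

Unless something else is named, barriers are counted from the minimum at the reactant end of the path and given in electronic energy, in the gas phase, at B3LYP-D3(BJ)/def2-SVP.

The geometry's own level opens the column with a 22.3 kcal/mol barrier at B3LYP-D3(BJ)/def2-SVP in the gas phase, in electronic energy, above the minimum at the reactant end of the path. Under it stands the other basis set listed with that name, which brings a 20.3 kcal/mol barrier at B3LYP-D3(BJ)/6-31G(d)//B3LYP-D3(BJ)/def2-SVP in the gas phase, in electronic energy, above the minimum at the reactant end of the path. We then turn to the other functional on the board and take its three basis sets in turn. The first brings a 24.4 kcal/mol barrier at ωB97X-D/def2-SVP//B3LYP-D3(BJ)/def2-SVP in the gas phase, in electronic energy, above the minimum at the reactant end of the path. The second brings a 24.2 kcal/mol barrier at ωB97X-D/def2-TZVP//B3LYP-D3(BJ)/def2-SVP in the gas phase, in electronic energy, above the minimum at the reactant end of the path. The third brings a 23.2 kcal/mol barrier at ωB97X-D/6-311+G(d,p)//B3LYP-D3(BJ)/def2-SVP in the gas phase, in electronic energy, above the minimum at the reactant end of the path.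

And how do the two ends of the path stand to each other? We keep the same sequence of levels. The geometry's own level has a -1.4 kcal/mol reaction energy at B3LYP-D3(BJ)/def2-SVP in the gas phase, in electronic energy, between the minima at the two ends of the path. The second entry is a -4.9 kcal/mol reaction energy at B3LYP-D3(BJ)/6-31G(d)//B3LYP-D3(BJ)/def2-SVP in the gas phase, in electronic energy, between the minima at the two ends of the path. The third entry is a -8.3 kcal/mol reaction energy at ωB97X-D/def2-SVP//B3LYP-D3(BJ)/def2-SVP in the gas phase, in electronic energy, between the minima at the two ends of the path. The fourth entry is a -8.8 kcal/mol reaction energy at ωB97X-D/def2-TZVP//B3LYP-D3(BJ)/def2-SVP in the gas phase, in electronic energy, between the minima at the two ends of the path. The fifth entry is a -10.6 kcal/mol reaction energy at ωB97X-D/6-311+G(d,p)//B3LYP-D3(BJ)/def2-SVP in the gas phase, in electronic energy, between the minima at the two ends of the path.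

Now we go back to the barriers and hold each one against the geometry's own level, in the same sequence. We start with the second line of the column: from B3LYP-D3(BJ)/def2-SVP to B3LYP-D3(BJ)/6-31G(d)//B3LYP-D3(BJ)/def2-SVP the barrier, counted from the minimum at the reactant end of the path, falls by 2.0 kcal/mol; both barriers are in electronic energy in the gas phase. Then comes the other functional: from B3LYP-D3(BJ)/def2-SVP to ωB97X-D/def2-SVP//B3LYP-D3(BJ)/def2-SVP the barrier, counted from the minimum at the reactant end of the path, rises by 2.1 kcal/mol; both barriers are in electronic energy in the gas phase. Next, from B3LYP-D3(BJ)/def2-SVP to ωB97X-D/def2-TZVP//B3LYP-D3(BJ)/def2-SVP the barrier, counted from the minimum at the reactant end of the path, rises by 1.9 kcal/mol; both barriers are in electronic energy in the gas phase. And at the foot of the column, from B3LYP-D3(BJ)/def2-SVP to ωB97X-D/6-311+G(d,p)//B3LYP-D3(BJ)/def2-SVP the barrier, counted from the minimum at the reactant end of the path, moves by 0.9 kcal/mol: the two values count as about the same; both barriers are in electronic energy in the gas phase.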